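`CO[C:3]1=[N:4][C@H:7](c2ccccc2)[CH2:1]1`

Let us begin with what stands on the board. The ring as drawn has four atoms. A methoxy group sits on C3, which carries the double bond to N4; a phenyl group and one hydrogen sit on C7; and C1 is a methylene linking C3 and C7. Here is the step as drawn: `CO[C:3]1=[N:4][C@H:7](c2ccccc2)[CH2:1]1>>CO[C:3](/[N:4]=[CH:7]\c1ccccc1)=[CH2:1]`. As drawn, from left to right, this step is a four-electron ring opening of a 1-azetine.

Reading across from left to right, C1-C7 breaks. C1-C3 rises to a double bond, N4-C7 rises to a double bond, and C3-N4 drops to a single bond. The methoxy group stays on C3 and the phenyl group stays on C7, so each new double bond carries one of these groups.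

What the drawing leaves open, we put as questions. Do all these bonds change in a single sweep, or does C1-C7 go first while the others wait? Along the path the bonds change in one stage.

Next, how long does the breaking bond get at the saddle point? The calculation starts from C1-C7 at 1.57 Å at the reactant end of the path and reaches C1-C7 at 2.23 Å at the transition state. We need a measure of bonding as well: by bond order is meant the Wiberg bond order in the IAO basis, by charge the IAO charge, at B3LYP-D3(BJ)/def2-SVP. How far has the breaking bond gone? C1-C7 has covered 51% of the way to its product bond order at the transition state, and the optimised structure carries a bond order of 0.49 for C1-C7. And the three bonds of the ring that change their order? There we find a bond order of 1.27 for C1-C3, a bond order of 1.30 for N4-C7 and a bond order of 1.46 for C3-N4. Where between reactant and product does this structure lie? The saddle point is central.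

Which end of the breaking bond takes up electrons on the way there? The methylene end shows a charge of -0.29 e on C1 at the reactant end of the path and a charge of -0.38 e on C1 at the transition state. The end with the phenyl group shows a charge of 0.02 e on C7 at the reactant end of the path and a charge of 0.08 e on C7 at the transition state.

Now we turn to the energy. What follows is free energy (harmonic, 1 M) at ωB97M-V/def2-TZVP on geometries from B3LYP-D3(BJ)/def2-SVP in the gas phase wherever nothing else is named, with each barrier counted from the minimum at the reactant end of the path. How high is the climb to this saddle point? It comes out as a barrier in free energy (harmonic, 1 M) above the minimum at the reactant end of the path at ωB97M-V/def2-TZVP//B3LYP-D3(BJ)/def2-SVP in the gas phase that comes to 40.8 kcal/mol. And where does the step end? The calculation places the product with a reaction energy in free energy (harmonic, 1 M) between the minima at the two ends of the path at ωB97M-V/def2-TZVP//B3LYP-D3(BJ)/def2-SVP in the gas phase that comes to 8.5 kcal/mol.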